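`C=[C:6]([N:8](C)N)[CH:1](O)[C:9]#N`

Four atoms make up the ring at the saddle point of this step, C1, C6, N8 and C9: `C=[C:6]([N:8](C)N)[CH:1](O)[C:9]#N>>C=[C:6]=[CH:1]O.C[N:8](N)[C:9]#N`.

Reading the left side: C6 carries the methylene group and the nitrogen N8, and N8 has a methyl and an amino group on it. C1 carries the hydroxyl group and the cyano group, whose carbon is C9. C1 and C6 are joined by a single bond. On the right side the molecule has come apart into two fragments. In the same step N8-C9 forms, C1-C9 breaks, N8-C6 breaks and C1-C6 rises to a double bond. The cyano group ends up on N8, and what stays behind is a chain of three carbons joined by two double bonds, with the hydroxyl group at its end.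

The saddle point and the minima on both sides were optimised at B3LYP-D3(BJ)/def2-SVP in the gas phase. Every other level in these notes is a single point on those geometries. What does a change of level do to the barrier of this one saddle point? In which direction, and by how much? And what becomes of the reaction energy?

Convention for these notes: barriers are counted from the minimum at the reactant end of the path; unless something else is named they are given in electronic energy, in the gas phase, at B3LYP-D3(BJ)/def2-SVP.

First the single point on the same basis set: in electronic energy in the gas phase, the change from B3LYP-D3(BJ)/def2-SVP to B3LYP/def2-SVP//B3LYP-D3(BJ)/def2-SVP moves the barrier, counted from the minimum at the reactant end of the path, by 0.4 kcal/mol, which counts as about the same. Then the single point with another functional and another basis set: in electronic energy in the gas phase, the change from B3LYP-D3(BJ)/def2-SVP to ωB97M-V/def2-TZVP//B3LYP-D3(BJ)/def2-SVP raises the barrier, counted from the minimum at the reactant end of the path, by 6.4 kcal/mol.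

Now the barriers themselves, in the same order, starting from the geometry's own level. That level gives a 78.3 kcal/mol barrier in electronic energy above the minimum at the reactant end of the path at B3LYP-D3(BJ)/def2-SVP in the gas phase. The next single point gives a 78.7 kcal/mol barrier in electronic energy above the minimum at the reactant end of the path at B3LYP/def2-SVP//B3LYP-D3(BJ)/def2-SVP in the gas phase. The remaining one gives an 84.8 kcal/mol barrier in electronic energy above the minimum at the reactant end of the path at ωB97M-V/def2-TZVP//B3LYP-D3(BJ)/def2-SVP in the gas phase.

What separates the two minima, level by level? For the geometry's own level the calculation has a reaction energy in electronic energy between the minima at the two ends of the path at B3LYP-D3(BJ)/def2-SVP in the gas phase that comes to 24.4 kcal/mol. Next in line stands a reaction energy in electronic energy between the minima at the two ends of the path at B3LYP/def2-SVP//B3LYP-D3(BJ)/def2-SVP in the gas phase that comes to 22.0 kcal/mol. The remaining single point ends on a reaction energy in electronic energy between the minima at the two ends of the path at ωB97M-V/def2-TZVP//B3LYP-D3(BJ)/def2-SVP in the gas phase that comes to 29.6 kcal/mol.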